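The question: when `FC(F)[C:5]#[N+:8][S-:2]` meets `FC(F)(F)[N:3]=[CH2:6]`, what barrier does each of the two possible ways of adding have, and in what do the two transition states differ?

Both paths start from these same two structures and differ in which end goes to which. The dipole is a three-atom chain: C5 carries the difluoromethyl group and is drawn with a triple bond to N8, which bears a formal positive charge, and N8 is joined to S2, which bears a formal negative charge. Its two ends are S2 and C5. The other molecule has a double bond between N3, which carries the trifluoromethyl group, and the methylene end C6. Two pairings of these ends are open.

In the carbon to dipole sulfur path, `FC(F)[C:5]#[N+:8][S-:2].FC(F)(F)[N:3]=[CH2:6]>>FC(F)[C:5]1=[N:8][S:2][CH2:6][N:3]1C(F)(F)F`, C5-N3 and S2-C6 form, N3-C6 drops to a single bond, C5-N8 drops to a double bond, and the product is `FC(F)C1=NSCN1C(F)(F)F`. The carbon to dipole carbon path: this way round is one of two ways in which these two partners could add; calculation alone does not settle which way such partners take in an experiment. Its reaction is `FC(F)[C:5]#[N+:8][S-:2].FC(F)(F)[N:3]=[CH2:6]>>FC(F)[C:5]1=[N:8][S:2][N:3](C(F)(F)F)[CH2:6]1`: C5-C6 and S2-N3 form, C6-N3 drops to a single bond, C5-N8 drops to a double bond, and the product is `FC(F)C1=NSN(C(F)(F)F)C1`. Each product, as drawn, holds a five-membered ring. In the one ring the sulfur is bonded to the methylene carbon, in the other to the nitrogen that carries the trifluoromethyl group.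

Three questions are open. How long are the new bonds at each saddle point? What barrier does each path have? And which charges differ between the two saddle points?

For what comes next, by bond order is meant the Wiberg bond order in the IAO basis, by charge the IAO charge, at B3LYP-D3(BJ)/def2-SVP. One optimised saddle point has C5-N3 at 2.14 Å and S2-C6 at 2.63 Å at the transition state of the carbon to dipole sulfur path. The other has C5-C6 at 2.10 Å and S2-N3 at 2.75 Å at the transition state of the carbon to dipole carbon path. On position along the path, the transition state is early in both paths.

Now the heights. The level here is ωB97M-V/def2-TZVP//B3LYP-D3(BJ)/def2-SVP in the gas phase and the kind of energy electronic energy, save where another is named; a barrier is measured from the separated molecules. For the two paths, going from the carbon to dipole sulfur path to the carbon to dipole carbon path raises the barrier in electronic energy above the separated molecules at ωB97M-V/def2-TZVP//B3LYP-D3(BJ)/def2-SVP in the gas phase by 7.2 kcal/mol, from 0.6 kcal/mol to 7.8 kcal/mol. The carbon to dipole sulfur path is favoured over the carbon to dipole carbon path, of the paths computed. Beside this stands a second comparison: the barrier in electronic energy above the separated molecules at B3LYP-D3(BJ)/def2-SVP in the gas phase on the carbon to dipole sulfur path, -3.2 kcal/mol, is lower than that on the carbon to dipole carbon path, 2.5 kcal/mol. The two products can be set side by side as well: the reaction energy in electronic energy between the separate, relaxed molecules of the two sides at ωB97M-V/def2-TZVP//B3LYP-D3(BJ)/def2-SVP in the gas phase on the carbon to dipole sulfur path, -52.7 kcal/mol, is lower than that on the carbon to dipole carbon path, -49.0 kcal/mol.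

That leaves the charges. S2 and C5 are the two ends of the dipole, and each takes a new bond on both paths. At the sulfur end, the charge on S2 at the transition state of the carbon to dipole carbon path, 0.20 e, is more positive than that at the transition state of the carbon to dipole sulfur path, 0.05 e. At the carbon end, the charge on C5 at the transition state of the carbon to dipole sulfur path, 0.12 e, is more positive than that at the transition state of the carbon to dipole carbon path, 0.05 e. Does the charge on C5 go along with the barrier here?

In this pair the lower barrier in electronic energy above the separated molecules at ωB97M-V/def2-TZVP//B3LYP-D3(BJ)/def2-SVP in the gas phase goes with the more positive charge on C5 at the transition state.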